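Student: How far along its path does the saddle point of this step lie, and does that go with its class?

Tutor: Read the groups at the reacting atoms off the drawing: `CC[C:6](C)=[N+:4]=[N-:7].c1csc([C:9]#[CH:5])c1>>CC[C@@:6]1(C)[N:4]=[N:7][CH:5]=[C:9]1c1cccs1`. On the left, C6 bears a methyl group and an ethyl group, and it is double-bonded to N4. N4 carries the formal positive charge. N7, at the end of the chain, carries the formal negative charge. Neither nitrogen bears a substituent. In the alkyne, C9 bears a thiophene ring, attached through the ring carbon next to sulfur. C5, the other alkyne carbon, stands at the end of the chain and bears one hydrogen.

As drawn, from left to right, this step is a 1,3-dipolar cycloaddition of a diazo compound to an alkyne.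

Now take the bonds one at a time. Two bonds form between the partners. C6-C9 forms, and it links the carbon with the methyl and ethyl groups to the carbon with the thiophene ring. N7-C5 forms, and it links the end nitrogen to the carbon with the hydrogen. No bond breaks outright in this step. C6-N4 drops to a single bond. C9-C5, a triple bond in the alkyne, drops to a double bond. N4-N7 is drawn as a double bond on both sides of the arrow.

Look next at the product on the right. It holds a five-membered ring, and going around it you meet C6, N4, N7, C5 and C9. The formal charges of the diazo compound are gone from the drawing. Every substituent stays where it was: the methyl and ethyl groups on C6, the thiophene ring on C9 and the hydrogen on C5. C6 now has four different neighbours, namely the methyl group, the ethyl group, N4 and C9. The two alkyl groups and the thiophene ring stand on neighbouring ring atoms, while the two nitrogens of the ring bear nothing.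

The atoms C6, N4, N7, C5 and C9 are the reacting atoms, and at the saddle point they form a ring of five atoms.

Counted from the complex of the two partners, the energies are electronic, at B3LYP-D3(BJ)/def2-SVP in the gas phase; how far a bond has come is measured by the share made of its change in Wiberg bond order from end to end of the path. 15.1 kcal/mol up to the saddle point, -51.4 kcal/mol from end to end of the path. The saddle point in numbers: C6-C9 2.37 Å (bond order 0.24) and N7-C5 2.18 Å (bond order 0.31).

26%: so far, on the mean, the two forming bonds have come at the saddle point; over 233 steps of the class, computed alike, the median is 27%, and the middle eight tenths run from 23% to 30%: this step lies inside that span. These steps split at their median reaction energy, -44.0 kcal/mol: the more downhill half has its saddle points at a median of 25%, the other half at 28%: in this class the bonds have come less far at the saddle points of the more downhill steps; this step is of the more downhill half. Three classes computed alike, in the order of their median reaction energies, each with that median and with the median of how far the bonds have come at its saddle points: this step's class, 233 steps: -44.0 kcal/mol, 27%; a [2+2] cycloaddition of two ketenes to a 4-alkylidene beta-lactone (the diketene type), 251 steps: -30.8 kcal/mol, 33%; an electrocyclic ring opening of a cyclobutenone to a vinylketene, 632 steps: -1.5 kcal/mol, 59%. On a next step of this step's class allow for 4 points to either side of the class's median: eight of ten or more of its steps lie within that; less far the more downhill that next step is.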